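How do I work out which way round pentafluorophenyl azide adds to this methoxy-substituted aldehyde?

Let us take it slowly and begin with the drawings, before any energy. The azide is `Fc1c(F)c(F)c([N:3]=[N+:1]=[N-:2])c(F)c1F`. Read along its chain of three nitrogens: N3 carries the pentafluorophenyl ring, N1 sits in the middle with a formal positive charge, and N2 stands at the free end with a formal negative charge. Its partner is `CO/[CH:7]=[CH:8]/C=O`. The double bond C7-C8 has a methoxy group on C7 and a formyl group on C8, and each of these two carbons also keeps one hydrogen. So the two molecules offer two different nitrogen ends and two different carbon ends.

Now match the ends. N3 and N2 each need a carbon, and there are two ways to pair them. One pairing is this reaction: `Fc1c(F)c(F)c([N:3]=[N+:1]=[N-:2])c(F)c1F.CO/[CH:7]=[CH:8]/C=O>>CO[C@H:7]1[N:2]=[N:1][N:3](c2c(F)c(F)c(F)c(F)c2F)[C@@H:8]1C=O`. Its new bonds are N3-C8 and N2-C7. The formyl-bearing carbon sits at the substituted nitrogen, and the methoxy-bearing carbon at the terminal nitrogen. The other pairing leads to `CO[C@H:7]1[C@H:8](C=O)[N:2]=[N:1][N:3]1c1c(F)c(F)c(F)c(F)c1F`. Its new bonds are N3-C7 and N2-C8, with the formyl-bearing carbon at the terminal nitrogen. In each product N3, N1, N2, C7 and C8 make a ring of five atoms, and a double bond remains between N1 and N2. On both paths C7-C8 drops to a single bond and N3-N1 drops to a single bond.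

That leaves two open questions. How far have the new bonds come at each transition state? And how high is each barrier, counted from the same separated molecules?

Before we grade any bond, a word on the yardstick: the bond orders are of Wiberg's kind, in the IAO basis, at B3LYP-D3(BJ)/def2-SVP. At either transition state the reacting atoms form a ring of five atoms, and the carbonyl group on C8 is s-cis. Follow the formyl-bearing carbon at substituted nitrogen path along to its saddle point, which has N3-C8 at 2.10 Å and N2-C7 at 1.99 Å at the transition state of the formyl-bearing carbon at substituted nitrogen path. N3-C8 has covered 36% of the way to its product bond order, and N2-C7 has covered 47% of the way to its product bond order.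

Now do the same for the formyl-bearing carbon at terminal nitrogen path, whose saddle point has N3-C7 at 2.10 Å and N2-C8 at 2.13 Å at the transition state of the formyl-bearing carbon at terminal nitrogen path. N3-C7 has covered 35% of the way to its product bond order, and N2-C8 has covered 39% of the way to its product bond order.

On to the energies, and the terms for them: the setting, unless another is named: electronic energy, ωB97M-V/def2-TZVP//B3LYP-D3(BJ)/def2-SVP, the gas phase, with a barrier measured from the separated molecules. In the calculation, going from the formyl-bearing carbon at substituted nitrogen path to the formyl-bearing carbon at terminal nitrogen path lowers the barrier in electronic energy above the separated molecules at ωB97M-V/def2-TZVP//B3LYP-D3(BJ)/def2-SVP in the gas phase by 5.9 kcal/mol, from 24.4 kcal/mol to 18.5 kcal/mol. On these numbers, the formyl-bearing carbon at terminal nitrogen path is favoured over the formyl-bearing carbon at substituted nitrogen path, of the paths computed.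

What sets the two transition states apart? Begin with where each one sits along its own path. The transition state of the formyl-bearing carbon at substituted nitrogen path is central, while the transition state of the formyl-bearing carbon at terminal nitrogen path is early.

Next, look at the pair of forming bonds within one saddle point. N2-C7 at the transition state of the formyl-bearing carbon at substituted nitrogen path, 1.99 Å, is shorter than N3-C8, 2.10 Å.

And what about the products, once the rings have closed? The reaction energy in electronic energy between the separate, relaxed molecules of the two sides at ωB97M-V/def2-TZVP//B3LYP-D3(BJ)/def2-SVP in the gas phase on the formyl-bearing carbon at substituted nitrogen path, -21.6 kcal/mol, is higher than that on the formyl-bearing carbon at terminal nitrogen path, -24.0 kcal/mol.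

Beside the gap in barriers, set this pair as well: the barrier in electronic energy above the separated molecules at B3LYP-D3(BJ)/def2-SVP in the gas phase on the formyl-bearing carbon at terminal nitrogen path, 11.8 kcal/mol, is lower than that on the formyl-bearing carbon at substituted nitrogen path, 18.2 kcal/mol.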